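`FC(F)[C:2]#[N+:9][S-:5].CC[C:7](C=O)=[CH2:6]>>CC[C@@:7]1(C=O)[S:5][N:9]=[C:2](C(F)F)[CH2:6]1`

`[CH:2]#[N+:9][S-:5].CC[C:7](C=O)=[CH2:6]>>CC[C@@:7]1(C=O)[S:5][N:9]=[CH:2][CH2:6]1`

Read from left to right, both reactions drawn here are of one class: each is a 1,3-dipolar cycloaddition of a nitrile sulfide to an alkene.

Same in the difluoromethyl member and the hydrogen member: the alkene and the reacting skeleton. The alkene has a terminal methylene carbon, C6, double-bonded to C7, and C7 carries an ethyl group and an aldehyde group. The other molecule is a nitrile sulfide, with C2 triple-bonded to N9 and N9 bonded to S5; N9 has the formal plus charge and S5 the formal minus. Two new bonds form: C2-C6 and S5-C7. C6-C7 drops to a single bond. C2-N9 is drawn triple on the left and double on the right. Nothing breaks outright: every pair of atoms bonded on the left is still bonded on the right. The one change between the two reactions is the group on C2: the difluoromethyl member has a difluoromethyl group there, the hydrogen member a plain hydrogen. That group sits directly on a reacting atom, C2, the carbon that takes on the new bond to C6. Each product is a five-membered ring with one sulfur, one nitrogen and three carbons. Going round it: S5, N9, C2, C6, C7, back to S5. C7 keeps its ethyl and aldehyde groups, and C2 keeps the group that tells the two members apart.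

The kind of energy and the medium stay the same throughout: electronic energy, in the gas phase; no structure is optimised anew for either level: the geometries are those of B3LYP-D3(BJ)/def2-SVP; the zero of both barriers is the separated molecules; which barrier is the lower is said only for gaps over 1.0 kcal/mol.

At M06-2X/def2-TZVP the barrier is 6.3 kcal/mol for the difluoromethyl member and 8.6 kcal/mol for the hydrogen member: the difluoromethyl member has the lower one, by 2.3 kcal/mol.

The barriers at ωB97M-V/def2-TZVP are 5.2 kcal/mol for the difluoromethyl member and 7.7 kcal/mol for the hydrogen member; between the two lies a gap of 2.5 kcal/mol, the difluoromethyl member being the lower.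

The change from M06-2X/def2-TZVP to ωB97M-V/def2-TZVP moves the difluoromethyl member's barrier by -1.1 kcal/mol and the hydrogen member's by -0.9 kcal/mol; taken as the hydrogen member's barrier less the difluoromethyl member's, the gap is +2.3 kcal/mol at M06-2X/def2-TZVP and +2.5 kcal/mol at ωB97M-V/def2-TZVP, a move of 0.2 kcal/mol.

For the 1,039 pairs counted in this class, which 586 reactions make up, by size, the median move is 1.3 kcal/mol for a barrier and 0.3 kcal/mol for a gap, and eight gaps of ten move by 0.5 kcal/mol or less; counted over the 696 pairs whose gap is called at M06-2X/def2-TZVP: the same order at ωB97M-V/def2-TZVP in 641, the other order in none, too close to call in 55; this pair is among those counted.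

With a further pair of the class in view, carry the gap over from M06-2X/def2-TZVP to ωB97M-V/def2-TZVP unchanged and allow 0.5 kcal/mol, which covers eight cases of ten; a single barrier is another matter: its median move, 1.3 kcal/mol, is at least twice the gap's, 0.3 kcal/mol; these numbers leave aside how near either level comes to the truth.

Here the gap moves by 0.2 kcal/mol and so lies within the 0.5 kcal/mol that eight of ten keep; the pair's order holds: the difluoromethyl member has the lower barrier at M06-2X/def2-TZVP and at ωB97M-V/def2-TZVP.

How often such an estimate holds was counted on some computed cases of the class; for further cases it may hold less often.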